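I start with what is drawn. Two ketenes, `O=[C:8]=[CH:3]F` and `CC[CH:3]=[C:8]=O`, each meet the same aldehyde, `COC(=O)OC[CH:1]=[O:2]`. The aldehyde carbon C1 carries a chain with a carbonate group, and O2 sits on C1. In each ketene, C3 is bonded to the central carbon C8. The one change sits on C3: a fluorine in the fluoro member, an ethyl group in the ethyl member. C3 is itself a reacting atom. C3-C1 forms. C8-O2 forms. C3-C8 drops to a single bond, and C1-O2 drops to a single bond. The product holds a four-membered ring. C8 stands right next to the changed position.

What should the change do? The forecaster reasoned that the attack of O2 on C8 would matter most for the barrier. An ethyl group should push electron density into the ketene and raise its acceptor orbital. A fluorine should pull on C8 by induction and make it a much better electrophile. The forecaster judged that this pull would outweigh any push back from the fluorine lone pairs. The forecaster expected the fluoro member to have the lower barrier and also put a figure on the gap.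

Energies next, and I fix my terms. The level is ωB97M-V/def2-TZVP//B3LYP-D3(BJ)/def2-SVP in the gas phase and the energies are given in electronic energy, unless something else is named; a barrier is counted from the separated molecules. I take the order of the two barriers. The blind forecast that the fluoro member would have the lower barrier holds: the barrier in electronic energy above the separated molecules at ωB97M-V/def2-TZVP//B3LYP-D3(BJ)/def2-SVP in the gas phase for the fluoro member, 12.1 kcal/mol, is lower than that for the ethyl member, 21.5 kcal/mol. Now I turn to the gap itself. The barrier in electronic energy above the separated molecules at ωB97M-V/def2-TZVP//B3LYP-D3(BJ)/def2-SVP in the gas phase of the ethyl member lies 9.4 kcal/mol above that of the fluoro member. The blind forecast of 3.0 kcal/mol for the gap by which the fluoro member would lie below the other, both barriers taken in electronic energy above the separated molecules at ωB97M-V/def2-TZVP//B3LYP-D3(BJ)/def2-SVP in the gas phase, came out 6.4 kcal/mol too small.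

Now I look at the two transition states, one bond at a time. The group sits on C3. The next bond to ask about is C3-C1. C3-C1 at the transition state of the ethyl member, 2.28 Å, is shorter than that bond at the transition state of the fluoro member, 2.37 Å. Then I take C8-O2, the bond beside the changed position. C8-O2 at the transition state of the fluoro member, 1.86 Å, and that bond at the transition state of the ethyl member, 1.83 Å, are about the same. I note that and go on.

How far have the bonds come? I settle the measure. Bond orders are Wiberg bond orders in the IAO basis, at B3LYP-D3(BJ)/def2-SVP. I read the fluoro member, then the ethyl member. On average the two forming bonds stand at 31% of their change in bond order at the transition state of the fluoro member. On average the two forming bonds stand at 36% of their change in bond order at the transition state of the ethyl member. The transition state is early in both members.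

How evenly do the two bonds change? The synchronicity at the transition state of the fluoro member, 0.84, is smaller than that at the transition state of the ethyl member, 0.93. I go on to the product side. The reaction energy in electronic energy between the separate, relaxed molecules of the two sides at ωB97M-V/def2-TZVP//B3LYP-D3(BJ)/def2-SVP in the gas phase for the ethyl member, -37.2 kcal/mol, is higher than that for the fluoro member, -46.0 kcal/mol. The calculation also gives each member a barrier from the geometry step. The barrier in electronic energy above the separated molecules at B3LYP-D3(BJ)/def2-SVP in the gas phase for the fluoro member, 7.6 kcal/mol, is lower than that for the ethyl member, 17.1 kcal/mol.

Does the C3-C1 distance at the transition state go along with the barrier in this pair?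

In this pair the lower barrier in electronic energy above the separated molecules at ωB97M-V/def2-TZVP//B3LYP-D3(BJ)/def2-SVP in the gas phase goes with the longer C3-C1 distance at the transition state.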